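In `O=[C:3]=[N:1]CO.C=[CH:9]C>>C=[C:9](C)[C:3](=O)[NH:1]CO`, a hydroxymethyl group sits on N1 of the isocyanate, and a methyl group sits on C9 of propene. In this step, as in every member of its class, a carbon-carbon bond forms, a hydrogen-nitrogen bond forms, a carbon-hydrogen bond breaks and a carbon-nitrogen double bond becomes a single bond; the members are steps that start from two molecules, all from a public data set and recomputed here. Membership goes by the changing bonds and by which of them share an atom, not by what else the molecules bear; the largest member has 10 non-hydrogen atoms. In the isocyanate, C3 carries two double bonds, one to oxygen and one to N1, and N1 bears no hydrogen. The hydroxymethyl group joins N1 through a methylene carbon that carries a hydroxyl group. Propene has three carbons: C9 is the central one, with a double bond to a methylene end, a single bond to the methyl group, and H9 as its one hydrogen. The two molecules are joined at C3 and C9, where C3-C9 forms between the isocyanate carbon and the central alkene carbon. C9-H9 breaks, and N1-H9 forms on the nitrogen. N1-C3 drops to a single bond. At the saddle point the reacting atoms N1, C3, C9 and H9 form a ring of four atoms. The product is an amide: C3 now bears the carbonyl oxygen, N1 and C9; N1 bears the former H9, C3 and the hydroxymethyl group; C9 bears C3, the methyl group and the double bond to its methylene end. Electronic energies in the gas phase, barriers from the separated molecules; both levels on geometries from B3LYP-D3(BJ)/def2-SVP. From M06-2X/def2-TZVP to ωB97M-V/def2-TZVP this step's barrier goes from 59.5 kcal/mol to 58.1 kcal/mol: by -1.4 kcal/mol. Over 76 steps of the class, computed alike, that change has a median of -0.9 kcal/mol; its middle eight tenths run from -1.6 kcal/mol to +0.5 kcal/mol: this step lies inside that span. The class moves by -0.9 kcal/mol in the median, by less than its allowance; on a single step the median may help or not; for a next step of this class computed alike, add the class's median to its barrier at M06-2X/def2-TZVP and allow 1.4 kcal/mol either way for the barrier at ωB97M-V/def2-TZVP: in the class itself that held for eight of ten or more of the steps. Left as it stands, this step's 59.5 kcal/mol at M06-2X/def2-TZVP lies 1.4 kcal/mol from its barrier at ωB97M-V/def2-TZVP; with the median added the sum reads 58.6 kcal/mol and misses by 0.5 kcal/mol: within the allowance. This step belongs to the 76 steps counted.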